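We begin at the reactant end of the path, where every bond is still as drawn. Here is the whole step on the board: `Br[C:8]#[N+:3][O-:7].CN(C)C(=O)[C:2](C)=[CH2:9]>>CN(C)C(=O)[C@@:2]1(C)[O:7][N:3]=[C:8](Br)[CH2:9]1`. Let us read it atom by atom. The first partner is `Br[C:8]#[N+:3][O-:7]`: C8 carries the bromine and a triple bond to N3, N3 has a formal positive charge, and O7, joined to N3, has a formal negative charge. The second partner is `CN(C)C(=O)[C:2](C)=[CH2:9]`: C2 carries a methyl group and the dimethylamide group, and a double bond joins C2 to the methylene end C9. On the right of the arrow we have `CN(C)C(=O)[C@@:2]1(C)[O:7][N:3]=[C:8](Br)[CH2:9]1`. Reading across, two bonds form, C8-C9 and O7-C2. C9-C2 drops to a single bond, and C8-N3 drops to a double bond. The atoms C2, O7, N3, C8 and C9 make up a five-membered ring in that structure, the bromine stays on C8, and the methyl and dimethylamide groups stay on C2.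

As drawn, from left to right, this step is a 1,3-dipolar cycloaddition of a nitrile oxide to an alkene.

What we want to trace now is the energy along the path and the progress of the two new bonds. What follows is electronic energy at B3LYP-D3(BJ)/def2-SVP in the gas phase, with each barrier counted from the complex of the two partners, wherever nothing else is named. Likewise, the bond orders are of Wiberg's kind, in the IAO basis and the charges are IAO charges.

We keep our eyes on two pairs of atoms, C8 with C9 and O7 with C2. 2% into the stretch of the path in which the bonds change, the electronic energy at B3LYP-D3(BJ)/def2-SVP in the gas phase stands at 6.2 kcal/mol above the complex of the two partners; C8-C9 is 2.54 Å long (bond order 0.07), O7-C2 is 2.78 Å long (0.04).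

Where does the transition state lie on this stretch? The transition state is reached at 22% of the stretch of the path in which the bonds change. In the calculation, the climb to it comes out as a barrier that comes to 9.1 kcal/mol above the complex of the two partners, in electronic energy at B3LYP-D3(BJ)/def2-SVP in the gas phase. Beside it we can place a barrier that comes to 12.6 kcal/mol above the complex of the two partners, in electronic energy at ωB97M-V/def2-TZVP//B3LYP-D3(BJ)/def2-SVP in the gas phase.

How far have the two forming bonds come at the transition state? Early or late is judged here by the bond orders: on average the two forming bonds have come 20% of their way at the transition state (early under 40%, late over 60%), which makes it early; the place on the way, in per cent of the stretch, is a second measure.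

Now the sequence, which the energies leave open. Do C8-C9 and O7-C2 change together or one after the other? Along the path C8-C9 changes before O7-C2. C8-C9 is half changed at 37% of the stretch of the path in which the bonds change, and O7-C2 is half changed at 57% of that stretch. The path runs in one stage.

Let us turn once more to C8-C9 and O7-C2, now towards the close of the stretch. 98% into the stretch of the path in which the bonds change, the electronic energy at B3LYP-D3(BJ)/def2-SVP in the gas phase stands at 39.2 kcal/mol below the complex of the two partners; C8-C9 is 1.52 Å long (bond order 0.99), O7-C2 is 1.64 Å long (0.80). At 98% of that stretch the path is not yet at its end: the energy there lies 10.0 kcal/mol above the minimum at the product end of the path. For the whole path we have a reaction energy of -49.2 kcal/mol between the minima at the two ends of the path, in electronic energy at B3LYP-D3(BJ)/def2-SVP in the gas phase. This step's reaction energy is better taken from ωB97M-V/def2-TZVP, which on the same geometries gives -57.6 kcal/mol.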